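The bonds that form and break open this case, and the step itself sets them out: `[Au+:1]<-1(<-[C:2](c2c(cc(cc2)C2=C(CCC2)C(=O)OC)[NH2:5])#[C:4]1C)<-[P:3](C1CCCCC1)(c1ccccc1-c1c(cccc1OC)OC)C1CCCCC1>>[Au:1](<-[P:3](C1CCCCC1)(C1CCCCC1)c1c(cccc1)-c1c(cccc1OC)OC)[C:2]1=[C:4](C)[NH2+:5]c2cc(C3CCCC=3C(=O)OC)ccc21`. By the drawing, C4-N5 forms, and Au1-C4 breaks. The origin of both geometries and energies is a neural network potential, OrbMol v2. The atoms named in that change belong to a compact organic frame carried on a single metal centre. The step is the attack of an ortho heteroatom on an aryl alkyne bound to gold. Arrows mark atoms through which ligands lend electrons to the metal, and neighbouring carbons with arrows are held side-on as one unit. Read that way, the start places the alkyne carbons C2 and C4 on gold as one unit, and P3 is the second point of attachment. At the start Au1 bears a dimethoxybiphenylyl dicyclohexylphosphine. Its phosphorus carries the pair of cyclohexyl rings and the biaryl, whose distant ring bears the methoxy groups. The system is a cation with one charge, treated without a counterion.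

On the organic partner, C4 carries a methyl group and C2 carries a benzene ring. The ring carbon next to that attachment bears the amino group with N5, and para to the alkyne stands a cyclopentene, whose alkene carbon next to the ring junction bears a methyl ester. After the step, C2, C4 and N5 share a new five-membered ring with two benzene carbons, an indole frame in which gold sits on C2 and N5 carries two hydrogens.

The drawing gives only the end points. How far apart are C4 and N5 at the crossing, and how much of the contact between gold and C4 remains there? The two changing contacts answer first. C4-N5 runs from 2.26 Å in the transition structure to 1.52 Å after the step. Au1-C4 reads 2.75 Å in the transition structure, against 2.29 Å before the step and 3.06 Å after the step. Which carbon keeps the gold, and what becomes of the link C2-C4 on the way? The remaining atoms of the alkyne unit take up the account. Before the step Au1-C2 is 2.30 Å, at the saddle point 2.11 Å, after the step 2.05 Å. C2-C4 stands at 1.26 Å in the transition state, against 1.22 Å before the step and 1.33 Å after the step. At the transition state the angle Au1-C2-C4 comes to 107°; it is 75° before the step and 128° after the step. Does the phosphine side take any part? The metal's other partner supplies the reading. Au1-P3 is 2.30 Å before the step, 2.30 Å at the saddle and 2.31 Å after the step. The angle P3-Au1-C2 passes from 173° at the saddle to 171° after the step.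

The energies remain. OrbMol v2 aims to copy ωB97M-V/def2-TZVPD; a small network taught at that level on similar steps corrected its electronic energies. Zero-point energy is left out of the electronic energies. Values are gas-phase electronic energy, measured from the starting minimum. From there the step takes a climb of 19.2 kcal/mol to the saddle point. The barrier rests on a single starting conformer. End minus start is 0.9 kcal/mol, too little to call one the lower.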